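The question is which bonds change in the step `C[c:3]1[n:2][n:6][n:7](-c2ccccc2)[n:8]1>>C[C:3]#[N+:8][N-:7]c1ccccc1.[N:2]#[N:6]` and how high its barrier stands.

Two bonds have to break, C3-N2 and N7-N6, and no bond forms between atoms that are unbound in the reactant; C3-N8 and N6-N2 are ring bonds that gain bond order. The reactant `C[c:3]1[n:2][n:6][n:7](-c2ccccc2)[n:8]1` is a five-membered ring of one carbon and four nitrogens. Walking round it, one meets C3, N2, N6, N7 and N8, and N8 closes the ring back onto C3. C3 carries the methyl group and N7 carries the phenyl group; the other three nitrogens carry no substituent. The ring is drawn with no formal charges.

Cutting C3-N2 and N7-N6 opens the ring at two places and so divides it into two fragments. One fragment holds N2 and N6 alone. These two atoms are neighbours in the ring, and they leave as `[N:2]#[N:6]`, dinitrogen, with N6-N2 drawn as a triple bond. The other fragment holds the remaining ring atoms, C3, N8 and N7, with both substituents still in place. As `C[C:3]#[N+:8][N-:7]c1ccccc1` it is an open chain running from the methyl group through C3 and N8 to N7 and on to the phenyl group.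

The electron bookkeeping of this chain can be read off the drawing. C3-N8 is drawn as a triple bond, so C3 has its four bonds, three to N8 and one to the methyl carbon. N8 has four bonds and no lone pair, and it bears a formal plus charge. N7 has two bonds, one to N8 and one to the phenyl ring, and it bears a formal minus charge. The neutral ring thus gives dinitrogen and a chain that is neutral overall, with its two formal charges on adjacent atoms.

All of this is one step: one saddle point joins the ring to the two products, and its height is the number asked for.

Each number in a solvent rests on single points at the gas-phase geometries, in electronic energy at B3LYP-D3(BJ)/def2-SVP, and is set against the gas phase; the barrier is counted from the minimum at the reactant end of the path; up to 0.5 kcal/mol counts as about the same. The calculation finds a barrier of 39.3 kcal/mol in the gas phase. In the conductor-like model acetonitrile raises the barrier by 0.9 kcal/mol and toluene raises it by 0.6 kcal/mol. In SMD acetonitrile raises the barrier by 1.5 kcal/mol and toluene raises it by 1.3 kcal/mol. The two continuum models part most for toluene: SMD gives a barrier 0.7 kcal/mol higher than the conductor-like model. Charges are IAO charges. The labelled atoms are the ring atoms C3, N2, N6, N7 and N8 as drawn, with C3-N2 and N7-N6 breaking and C3-N8 and N6-N2 gaining bond order. At the transition state the labelled atoms bear 0.49 e less charge, signs aside, than at the reactant end of the path. Take the 7,221 steps computed alike whose labelled atoms bear over 0.10 e less charge, signs aside, at the transition state: in every 100 of them acetonitrile in the conductor-like model lowers the barrier in 31, leaves it about the same in 37 and raises it in 32; this step is among the 32 with the higher barrier; in SMD acetonitrile raises this step's barrier.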